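`C[N+:8](C)([O-:4])[CH2:1]/[CH:5]=[CH:6]/c1ccncc1`

Two methyl groups sit on N8, which also carries O4 and the allylic methylene carbon C1; N8 bears a formal positive charge and O4 a formal negative charge. At the other end of the three-carbon chain, C6 carries one hydrogen and a pyridine ring, joined through the ring carbon opposite the ring nitrogen. The reaction as drawn is `C[N+:8](C)([O-:4])[CH2:1]/[CH:5]=[CH:6]/c1ccncc1>>C[N:8](C)[O:4][C@H:6](c1ccncc1)[CH:5]=[CH2:1]`.

The step drawn here, read from left to right, is a [2,3]-Meisenheimer rearrangement of an allylic amine oxide.

Which bonds change? C1-N8 breaks and C6-O4 forms. Within the three-carbon chain, C5-C1 rises to a double bond and C6-C5 drops to a single bond.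

What is new in the product, `[CH2:1]=[CH:5][C@H:6]([O:4][N:8](C)C)c1ccncc1`? C6 now bears O4, a vinyl group, the pyridine ring and one hydrogen, and it is a stereocentre, drawn with one configuration. C1 is now the methylene end of that vinyl group. O4 now links C6 to N8, and both O4 and N8 are neutral as drawn.

On geometries from B3LYP-D3(BJ)/def2-SVP throughout: electronic energies in the gas phase, with barriers from the reactant at its lowest located minimum.

This step's barrier reads 22.0 kcal/mol at M06-2X/def2-TZVP and 20.3 kcal/mol at ωB97M-V/def2-TZVP, a move by -1.7 kcal/mol. Its class, 33 steps computed alike, has a median of -1.5 kcal/mol for that change, with eight of ten from -1.9 kcal/mol to +0.2 kcal/mol: this step lies inside that span. A median move of -1.5 kcal/mol is less than the scatter around it: the allowance counts for more than the median; what carries over to a next step computed alike is the barrier at M06-2X/def2-TZVP plus the class's median, with an allowance of 1.7 kcal/mol, as an estimate of the barrier at ωB97M-V/def2-TZVP: it held in eight of ten or more of these steps. This step itself: 22.0 kcal/mol at M06-2X/def2-TZVP against 20.3 kcal/mol at ωB97M-V/def2-TZVP, 1.7 kcal/mol apart; with the median added 20.5 kcal/mol, 0.2 kcal/mol apart: within the allowance. This step belongs to the 33 steps counted.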